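Start with what can be checked by eye, and trust nothing else yet. As drawn, the diene `C[C:4]1=[CH:7]CC[CH:8]=[CH:6]1` is a ring of six atoms, and its four diene carbons run in the sequence C7, C4, C6, C8. The group that varies stands on C4, an inner carbon of that sequence. C4 is bonded directly to C7 and to C6, and C6 is bonded to C8. The reacting end carbons C7 and C8 each bear one hydrogen, and no group of the series stands on either of them. So C7 has the varied group one bond away from it, and C8 has it two bonds away.

The carbonyl partner `[CH2:9]=[O:2]` brings C9 and O2. The whole change, written out for the methyl member, is `C[C:4]1=[CH:7]CC[CH:8]=[CH:6]1.[CH2:9]=[O:2]>>C[C:4]1=[CH:6][C@@H:8]2CC[C@H:7]1[O:2][CH2:9]2`. Reading the labels across the arrow, O2 ends up on C7, the carbon next to the group, and C9 ends up on C8. Two bonds must form: C8-C9 and C7-O2. C6-C4 rises to a double bond. C8-C6, C4-C7 and C9-O2 each drop to a single bond. The varied group stays on C4 throughout, and in the product `CC1=C[C@@H]2CC[C@H]1OC2` it stands on the new double bond.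

What, then, differs between the members? Only that one group. Besides the methyl diene there are `COC(=O)[C:4]1=[CH:7]CC[CH:8]=[CH:6]1`, the methoxycarbonyl member, `N#C[C:4]1=[CH:7]CC[CH:8]=[CH:6]1`, the cyano member, and `Cl[C:4]1=[CH:7]CC[CH:8]=[CH:6]1`, the chloro member. The reacting atoms keep their labels in all four. The drawings allow a grouping by the atom attached to C4. In three members that atom is a carbon, and in the chloro member it is a chlorine. Among the three with a carbon there, the methyl carbon has single bonds alone. The methoxycarbonyl carbon has a double bond to oxygen, and the cyano carbon has a triple bond to nitrogen.

That is all the drawings tell. A careful reader now has several questions to settle, and each needs its own number. How high is the barrier in each member? How wide is the spread? And which other quantity, if any, changes from member to member along with it?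

Energies mean little until their footing is fixed, and for this series what follows is electronic energy at ωB97M-V/def2-TZVP on geometries from B3LYP-D3(BJ)/def2-SVP in the gas phase wherever nothing else is named, with each barrier counted from the separated molecules. On that footing the four members stand, in rising order of the barrier in electronic energy above the separated molecules at ωB97M-V/def2-TZVP//B3LYP-D3(BJ)/def2-SVP in the gas phase: the methoxycarbonyl member, 18.8 kcal/mol; the cyano member, 20.2 kcal/mol; the methyl member, 21.6 kcal/mol, and the chloro member, 21.7 kcal/mol, about the same. How wide is that spread, and does its width rest on a single functional? The series covers a range of 2.9 kcal/mol between the lowest and the highest value of the barrier in electronic energy above the separated molecules at ωB97M-V/def2-TZVP//B3LYP-D3(BJ)/def2-SVP in the gas phase in the series. A second functional gives a range of 2.6 kcal/mol between the lowest and the highest value of the barrier in electronic energy above the separated molecules at B3LYP-D3(BJ)/def2-SVP in the gas phase in the series.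

What goes with these barriers? One quantity at a time, and the step as a whole comes up for inspection to begin with: does the energy between the two sides differ from member to member? For the step as a whole the calculation finds, in rising order of the reaction energy in electronic energy between the separate, relaxed molecules of the two sides at ωB97M-V/def2-TZVP//B3LYP-D3(BJ)/def2-SVP in the gas phase: the methyl member, -25.4 kcal/mol, and the methoxycarbonyl member, -25.1 kcal/mol, and the chloro member, -24.9 kcal/mol, and the cyano member, -24.9 kcal/mol, about the same.

The next thing to know is how far each structure has travelled at its saddle point, and that needs a measure of bonding. Here bond orders are Wiberg bond orders in the IAO basis and charges are IAO charges, at B3LYP-D3(BJ)/def2-SVP. For the two new bonds, the two forming bonds have made 39% of their change in bond order on average at the transition state of the methyl member, and the two forming bonds have made 40% of their change in bond order on average at the transition state of the methoxycarbonyl member. In the two members left, the two forming bonds have made 40% of their change in bond order on average at the transition state of the cyano member, and the two forming bonds have made 40% of their change in bond order on average at the transition state of the chloro member.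

Where on the path does each saddle point stand, then? Here the transition state of the methyl member is early, and the transition state of the methoxycarbonyl member is central. Of the two others, the transition state of the cyano member is central, and the transition state of the chloro member is central.

How evenly do the two new bonds change in each member? The members with a single-bonded attached atom, or a chlorine, come out with a synchronicity of 0.82 at the transition state of the methyl member and a synchronicity of 0.83 at the transition state of the chloro member. The two members with a multiple bond on the attached carbon come out with a synchronicity of 0.88 at the transition state of the methoxycarbonyl member and a synchronicity of 0.90 at the transition state of the cyano member.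

Now a single bond, taken by itself. The group stands next to C7, and the new bond at C7 is the one to measure. The optimised structures have a C7-O2 distance of 2.03 Å at the transition state of the methoxycarbonyl member and a C7-O2 distance of 2.02 Å at the transition state of the cyano member. The other pair of members has a C7-O2 distance of 2.07 Å at the transition state of the chloro member and a C7-O2 distance of 2.10 Å at the transition state of the methyl member.

Does that distance go along with the barrier here?

Among the four members, in every pair that differs in both, the lower barrier in electronic energy above the separated molecules at ωB97M-V/def2-TZVP//B3LYP-D3(BJ)/def2-SVP in the gas phase goes with the shorter C7-O2 distance at the transition state; in one further pair the barrier differs though that distance does not.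

Charges on the two atoms of that new bond remain to be looked at, beginning at the oxygen end. For O2 the computed values include a charge of -0.46 e on O2 at the transition state of the methyl member and a charge of -0.45 e on O2 at the transition state of the methoxycarbonyl member. The pair still open has a charge of -0.43 e on O2 at the transition state of the cyano member and a charge of -0.45 e on O2 at the transition state of the chloro member.

And at the carbon end, the atom bonded to the one that bears the group? On C7 the members line up, in rising order of the charge on C7 at the transition state: the chloro member, 0.00 e, and the methyl member, 0.01 e, about the same; the cyano member, 0.04 e, and the methoxycarbonyl member, 0.04 e, about the same.

Does that charge go along with the barrier here?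

Among the four members, in every pair that differs in both, the lower barrier in electronic energy above the separated molecules at ωB97M-V/def2-TZVP//B3LYP-D3(BJ)/def2-SVP in the gas phase goes with the more positive charge on C7 at the transition state; in one further pair the barrier differs though that charge does not.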